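The reaction `[H]/N=[CH:1]\[N:3](O)[C@H:7](C)[O:2]C>>C/[CH:7]=[N:3]/O.[H]/N=[CH:1]\[O:2]C` starts from one neutral molecule in which C7 carries a methyl group, a hydrogen, the methoxy oxygen O2 and the nitrogen N3, and is drawn as a stereocentre. N3 in turn bears a hydroxyl group and the carbon C1, and C1 bears a hydrogen and a double bond to an imine nitrogen that carries its own hydrogen. C1, N3 and that imine nitrogen make up a formamidine unit, and C7 is a carbon bearing both nitrogen and oxygen. What is called its class here: steps of two public data sets, computed anew, whose bonds form, break and change in order between the same elements and in the same pattern as this one's. In the reactant, C1 and O2 share no bond, and the chain between them runs through N3 and C7. In this step two bonds break, N3-C1 and C7-O2, and one new bond forms, C1-O2, while C7-N3 rises to a double bond. At the saddle point the reacting atoms C1, O2, C7 and N3 form a ring of four atoms. The methoxy group passes from C7 to C1 as a unit, with its methyl group staying on O2. No hydrogen changes its atom in the step, and the methyl group on C7 and the hydroxyl group on N3 stay where they are drawn. One molecule becomes two. The fragment holding C7 and N3 is acetaldehyde oxime, in which C7 is a stereocentre no longer. The fragment holding C1 and O2 is methyl formimidate, whose C1 now bears the imine nitrogen, its hydrogen and O2. The geometries come from B3LYP-D3(BJ)/def2-SVP; the barriers, electronic energies in the gas phase, count from the minimum at the reactant end of the path. This step's barrier reads 69.4 kcal/mol at M06-2X/def2-TZVP and 66.5 kcal/mol at ωB97M-V/def2-TZVP, a move by -2.9 kcal/mol. Its class, 143 steps computed alike, has a median of -3.2 kcal/mol for that change, with eight of ten from -3.8 kcal/mol to -2.0 kcal/mol: this step lies inside that span. What to allow for on a next step of this class computed alike: 1.2 kcal/mol around the barrier at M06-2X/def2-TZVP with the class's median added, as in eight of ten or more of these steps. This step's own sum, 66.2 kcal/mol, misses its barrier at ωB97M-V/def2-TZVP by 0.3 kcal/mol: within the allowance; without the median added the miss is 2.9 kcal/mol; this step is one of the 143 steps counted.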